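`FC(F)(F)[C:2]1=[CH:7][C@@H:6](C2CC2)[O:1]1>>FC(F)(F)[C:2](/[CH:7]=[CH:6]/C1CC1)=[O:1]`

`FC(F)(F)[C:2]1=[CH:7][C@H:6](c2ncco2)[O:1]1>>FC(F)(F)[C:2](/[CH:7]=[CH:6]/c1ncco1)=[O:1]`

One class holds both reactions shown: taken from left to right as drawn, either one is a four-electron ring opening of a 2H-oxete.

Both left-hand sides contain a four-membered ring of one oxygen and three carbons. Within that ring, O1 is bonded to C2 and C6, C2 is double-bonded to C7, and C7 is joined to C6; a trifluoromethyl group stands on C2, and C6 carries one hydrogen and the group that varies. Each right-hand side is an open chain, a ketone whose carbonyl carbon C2 holds O1, the trifluoromethyl group and C7, with C7 double-bonded to C6. Between the two sides, O1-C6 breaks and the ring is gone. O1-C2 rises to a double bond, C7-C6 rises to a double bond, and C2-C7 drops to a single bond. The two reactions differ in the group on C6. The cyclopropyl member has a cyclopropyl ring there, bonded through one of its three carbons; the oxazol-2-yl member has an oxazole ring there, bonded through the carbon between its oxygen and its nitrogen. On each side this group sits directly on an atom whose bonds change: on the left-hand side on C6 bonded to O1, on the right-hand side on C6 of the C7-C6 double bond.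

Either member's reaction energy is a difference between the reactant and the product, each at its lowest located minimum: right-hand side less left-hand side; gas phase and electronic energy are common to the four reaction energies; the four numbers rest on the structures optimised at B3LYP-D3(BJ)/def2-SVP; a difference of 1.0 kcal/mol or less is too close to call; above that, the lower reaction energy is the more negative or less positive one. At B3LYP/def2-SVP the reaction energy of the cyclopropyl member is -30.5 kcal/mol and that of the oxazol-2-yl member -34.6 kcal/mol, so that the oxazol-2-yl member lies 4.1 kcal/mol lower. The cyclopropyl member has a reaction energy of -30.8 kcal/mol at B3LYP-D3(BJ)/def2-SVP, the oxazol-2-yl member one of -35.0 kcal/mol: the oxazol-2-yl member is lower in reaction energy by 4.2 kcal/mol. The difference, the oxazol-2-yl member's reaction energy less the cyclopropyl member's, is what a formal exchange would cost or give: the oxazol-2-yl member's reaction forwards together with the cyclopropyl member's backwards. From B3LYP/def2-SVP to B3LYP-D3(BJ)/def2-SVP, -0.3 kcal/mol is the shift of the cyclopropyl member's reaction energy and -0.4 kcal/mol that of the oxazol-2-yl member's; the difference between the two changes by 0.1 kcal/mol, from -4.1 kcal/mol to -4.2 kcal/mol. For 368 pairs from 264 reactions of the class, by size, reaction energies shift by 0.6 kcal/mol in the median and differences change by 0.3 kcal/mol; eight in ten differences change by no more than 0.6 kcal/mol; for the 310 pairs that can be ranked at B3LYP/def2-SVP, the ranking at B3LYP-D3(BJ)/def2-SVP is the same in 297, reversed in none and too close to call in 13; that count includes this pair. In the case of one more pair from this class, the difference at B3LYP/def2-SVP is kept as the estimate at B3LYP-D3(BJ)/def2-SVP, with 0.6 kcal/mol either way covering eight cases out of ten; the ranking is kept in 297 of 310 ranked pairs; for a single reaction energy the median shift is 0.6 kcal/mol, two times the difference's 0.3 kcal/mol or more; the accuracy of either level is not what these counts test. For this pair the rule is off by 0.1 kcal/mol, a miss within the 0.6 kcal/mol that covers eight pairs in ten; the ranking is the same both times: the oxazol-2-yl member lies lower at B3LYP/def2-SVP and at B3LYP-D3(BJ)/def2-SVP.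

How often such an estimate holds was counted on some computed cases of the class; for further cases it may hold less often.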